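How far along its path does the saddle point of this step lie, how does that go with the reaction energy within its class and from class to class, and does this step go with its class?

The groups on and next to the reacting atoms can be read off the reaction as drawn: `C[C@]1(C=O)C[C@:2]2(C)[N:3]=[CH:7][C@H:5]1[N:9]=[N:4]2>>C[C@]1(C=O)C[C:2](C)=[N:3][CH:7]=[CH:5]1.[N:9]#[N:4]`. C2 carries a methyl group and is also bonded to a ring methylene group. C5 carries one hydrogen, and its neighbour beyond the reacting atoms is a quaternary ring carbon that bears a methyl group and a formyl group. The formyl carbon therefore stands two bonds from C5. The quaternary carbon is bonded to the same ring methylene group that stands on C2. C7 carries one hydrogen. N3, N4 and N9 carry no substituent.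

As drawn, from left to right, this step is a retro-Diels-Alder loss of dinitrogen from the bicyclic adduct of an azine and an alkene.

The reactant `C[C@@:2]12C[C@](C)(C=O)[C@@H:5]([CH:7]=[N:3]1)[N:9]=[N:4]2` has C2 and C5 as its bridgeheads, and three bridges of two atoms each join them. N4 and N9 form the first bridge, with a double bond drawn between them. N3 and C7 form the second, also drawn with a double bond. The methylene group and the quaternary carbon form the third.

Two bonds break in this step: C2-N4 and N9-C5. These are the two links between the nitrogen bridge and the bridgeheads, and no new pair of atoms becomes bonded. N4 and N9 leave as dinitrogen, `[N:9]#[N:4]`, and N4-N9 rises to a triple bond. In the part that stays behind, C2-N3 rises to a double bond, C7-N3 drops to a single bond and C5-C7 rises to a double bond.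

The product `C[C:2]1=[N:3][CH:7]=[CH:5][C@@](C)(C=O)C1` is a six-membered ring that holds one nitrogen atom. Its ring runs from C2 through N3, C7 and C5 to the quaternary carbon, and then through the methylene group back to C2. The methyl group stays on C2, now a ring carbon doubly bonded to N3. The hydrogens stay on C5 and C7. The quaternary carbon keeps its methyl and formyl groups and stays bonded to C5.

At B3LYP-D3(BJ)/def2-SVP in the gas phase: electronic energies, counted from the minimum at the reactant end of the path; a bond's progress is the share made of its change in Wiberg bond order between the path's two ends.

This step's barrier is 6.9 kcal/mol and its reaction energy -37.3 kcal/mol.

The saddle point in numbers: C2-N4 1.79 Å (bond order 0.58) and N9-C5 1.84 Å (bond order 0.57).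

The 376 steps of its class, computed alike, have a median of 39% for how far the two breaking bonds have come at the saddle point, and eight of ten lie between 36% and 42%; here it is 38% on the mean: this step lies inside that span.

These steps split at their median reaction energy, -35.3 kcal/mol: the more downhill half has its saddle points at a median of 38%, the other half at 39%: within a point of each other: in this class the two halves do not part; this step is of the more downhill half.

The 167 classes computed alike, cut in three by their median reaction energies: in the most downhill third (-107.9 kcal/mol to -35.0 kcal/mol) the classes' saddle points lie at a median of 26%, in the middle third at 39%, in the third at the uphill end (-7.8 kcal/mol to +38.4 kcal/mol) at 51%; this step's class, at -35.3 kcal/mol, is of the first third; for related steps textbooks know this direction, the more downhill the earlier the saddle point, as the Hammond postulate.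

On a next step of this step's class allow for 3 points to either side of the class's median: eight of ten or more of its steps lie within that.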